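Student: How close can one get to the transition state of this ring closure from the drawn structures alone?

Let us begin with what the forecaster could see, and what not. It saw the two molecules, the list of bonds that change, and the method that the calculation uses. It saw no energy, no length and no bond order. The reaction as drawn is `O[CH:5]=[O:8].C/[CH:2]=[C:6](/C)N>>C[CH:2]1[CH:5](O)[O:8][C:6]1(C)N`. To fix the names, partner A is `C/[CH:2]=[C:6](/C)N`, which bears C2 and C6, and partner B is `[O:8]=[CH:5]O`, which bears C5 and O8. Two bonds form, C2-C5 and C6-O8, and the product `CC1C(O)OC1(C)N` contains a ring of four atoms, three carbons and one oxygen.

Here is the reasoning, retold briefly. The forecaster reasoned that an even four-centre closure would be electronically disfavoured, so the two new bonds should develop unevenly and with charge separation. It thought that the amino group on C6 would push electron density onto C2, so that C2 should attack C5 as the opening move. The forecaster pictured negative charge gathering on O8 and positive charge at C6, and it expected these to collapse into the second bond only afterwards. The carbon-carbon contact was therefore expected to be the more developed one at the saddle point, and the carbon-oxygen contact was expected to remain long. For the barrier, the forecaster argued that the hydroxy group on C5 would temper the carbonyl carbon as a target. It also reasoned that the gas phase would offer nothing to steady separated charges, so the climb should be costly. The forecaster judged that the ring closure would release only a mild amount of energy and that the charges would still be apart at the saddle point, so the saddle point should lie midway along the path.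

Now to the calculation, starting with geometry. The reacting atoms form a ring of four atoms at the transition state. The optimised saddle point has a C2-C5 distance of 1.68 Å at the transition state. The forecast of 2.02 Å for C2-C5 is 0.34 Å longer than the calculated value. Across the ring, the same structure shows a C6-O8 distance of 2.28 Å. On that second contact, the forecast of 2.50 Å for C6-O8 is 0.22 Å longer than the calculated value.

Next comes the question of how far each bond has developed, and that needs a definition: by bond order is meant the Wiberg bond order in the IAO basis, by charge the IAO charge, at B3LYP-D3(BJ)/def2-SVP. In these terms C2-C5 has covered 77% of the way to its product bond order at the transition state, while C6-O8 has covered 18% of the way to its product bond order. Computed over both, on average the two forming bonds stand at 48% of their change in bond order. As for the place of the saddle point along the path, the blind forecast that the transition state would be central holds: the saddle point is central.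

Finally the height of the climb. A convention goes ahead of it: unless something else is named, an energy here is an electronic energy at ωB97M-V/def2-TZVP on geometries from B3LYP-D3(BJ)/def2-SVP in the gas phase, and a barrier is counted from the separated molecules. With the geometry's own method the calculation gives a 30.6 kcal/mol barrier in electronic energy above the separated molecules at B3LYP-D3(BJ)/def2-SVP in the gas phase. The refined energy on that geometry is a 30.3 kcal/mol barrier in electronic energy above the separated molecules at ωB97M-V/def2-TZVP//B3LYP-D3(BJ)/def2-SVP in the gas phase. The blind forecast of 28.0 kcal/mol for the barrier in electronic energy above the separated molecules at ωB97M-V/def2-TZVP//B3LYP-D3(BJ)/def2-SVP in the gas phase lies 2.3 kcal/mol under the calculated value.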